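The same drawing stands on both sides of this step, and I begin from it: `[O-:4][n+:10]1o[n:11][c:9]([c:6]1-[c:7]1[c:5](cc(c[cH:12]1)Cl)[Cl:3])-[c:2]1[cH:1]cc(Cl)cc1Cl`. I walk around the centre first. It is a five-membered ring made of C9, C6, N10, a ring oxygen and N11. N10 carries O4 outside that ring. C6 holds a benzene ring through C7. C9 holds a second benzene ring through C2. These two rings sit on neighbouring carbons of the centre. Each benzene ring carries two chlorines, one beside its link and one opposite that link. On the ring at C7, the chlorine beside the link is Cl3, on C5. Both energies and geometries were taken from a neural network potential, OrbMol v2. I mark the moving part, C6-C7, and I picture the ring at C7 spinning on it like a wheel on an axle. No bond forms or breaks: this is the passage of two linked aromatic rings through one plane. Now I list the neighbours of the axle. Around C6-C7, C9 bears an aryl ring, N10 bears an N-oxide oxygen, C12 bears a hydrogen and C5 bears a chlorine. Going through the plane brings N10 past C12 and C9 past C5.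

The drawing leaves several things open, and I write them down. How far do the ring planes turn between the three points? How near does O4 come to H12? How near does the ring at C9 come to Cl3? Does the axle itself change length? Do the angles at C7 open up? Does the ring at C9 sit still during all this? What does the passage cost?

I take the shape first. The angle between the two ring planes is about 55° at the start, 4° at the saddle point and about 55° at the end. The dihedral angle N10-C6-C7-C5 is 177° at the transition state. Then I look at the two meeting places, one on each edge of the wheel. At the transition state, where N10 meets C12, O4···H12 is down to 1.95 Å. Where C9 passes C5, the nearest approach is C2···Cl3 at 2.93 Å. Next I check the axle and the angle beside it. C6-C7 reads 1.49 Å in the transition structure, against 1.47 Å at the start and 1.47 Å at the end. At the start the angle C6-C7-C5 is 123°, at the saddle point 126°, at the end 122°. I look over at the neighbouring wheel. A turn about C9-C2 comes with the motion. The potential mimics ωB97M-V with def2-TZVPD. With the shapes in hand, I turn to the energies. Counting starts at the first minimum, with gas-phase electronic energy. The path crosses a saddle point 11.4 kcal/mol above the start. The path started from a single initial conformer. From the top of the path I note 10.1 kcal/mol for the reverse step. Counted from the start, the final form is 1.3 kcal/mol higher. I add one limit to this walk before I stop. A second flat form, N10 beside C5, was left out.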